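The question is which bonds change in the step `C[S:8][O:9][C@H:4](c1ccccn1)[C:5]#[CH:7]>>C[S@:8]([CH:7]=[C:5]=[CH:4]c1ccccn1)=[O:9]`, and how the computed result for this step stands among the steps of its class.

C4 of the reactant carries a hydrogen, O9, the alkyne carbon C5 and a pyridine ring, joined through the ring carbon next to the ring nitrogen; O9 is bonded on its other side to S8, which bears a methyl group, and the alkyne end C7 bears a hydrogen. As drawn, from left to right, this step is a [2,3]-sigmatropic rearrangement of a propargylic sulfenate to an allenyl sulfoxide.

The reactant is a sulfenate ester with a terminal alkyne, and C4 is its stereocentre as drawn. The product is a sulfoxide in which S8 bears the methyl group, O9 and C7, and S8 is its stereocentre as drawn. Its allene unit runs C7, C5, C4; C7 bears a hydrogen as well as S8, and C4 bears a hydrogen as well as the pyridine ring. C7-S8 is the new bond on the product side, and C4-O9 is gone. O9-S8 rises to a double bond, and C5-C4 rises to a double bond. C7-C5, a triple bond in the reactant, is drawn as a double bond in the product. The reacting atoms C4, O9, S8, C7 and C5 make up a ring of five atoms at the transition state.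

All energies are electronic energies in the gas phase; reaction energies are differences between the reactant and the product, each at its lowest located minimum; one set of geometries, optimised at B3LYP-D3(BJ)/def2-SVP, serves both levels. The reaction energy of this step is 0.2 kcal/mol at B3LYP-D3(BJ)/def2-SVP, -6.4 kcal/mol at ωB97M-V/def2-TZVP: the reaction energy shifts by -6.6 kcal/mol; the two levels give the reaction energy opposite signs. Over 138 counted steps of this class, the median shift is -7.8 kcal/mol and eight of ten fall between -9.1 kcal/mol and -6.7 kcal/mol; among those counted, this step lies over that span. With a further step of this class in hand, the class's rule gives that step's reaction energy at ωB97M-V/def2-TZVP as the one at B3LYP-D3(BJ)/def2-SVP less 7.8 kcal/mol; 1.3 kcal/mol is the margin, that span's farthest reach from its median; what the margin covers is the shift's spread among the counted steps, not the error of either level. On this step: 0.2 kcal/mol less 7.8 kcal/mol gives -7.6 kcal/mol; the calculation at ωB97M-V/def2-TZVP has -6.4 kcal/mol; the difference, 1.2 kcal/mol, is inside the margin; the rule aside, 6.6 kcal/mol separates the value at B3LYP-D3(BJ)/def2-SVP from the value at ωB97M-V/def2-TZVP; since the margin is the span's longer side, a step beyond the end nearer the median can still lie inside it.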